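On seeing `C[C:6](c1ccccc1)=[CH2:1].FC(F)(F)[C:5](=[O:4])[O:3][OH:9]>>C[C@:6]1(c2ccccc2)[CH2:1][O:9]1.FC(F)(F)[C:5]([OH:4])=[O:3]`, the forecaster reasoned that the double bond C1-C6 would attack the outer peroxide oxygen O9.

The step drawn here, read from left to right, is an epoxidation of an alkene by a peracid (the Prilezhaev reaction).

In the drawing, partner A is `[CH2:1]=[C:6](C)c1ccccc1`, which bears C1 and C6, and partner B is `[O:4]=[C:5]([O:3][OH:9])C(F)(F)F`, which bears O3, O4, C5, O9 and H9.

What can be read off the structures? C6 carries a methyl group and a phenyl ring, while C1 is a bare methylene end. The peroxide chain runs from C5 through O3 to O9, O9 carries H9, and the trifluoromethyl group stands on C5 beside the carbonyl oxygen O4. Across the arrow, C1-O9 and C6-O9 form, so O9 ends up bonded to both carbons, and C1-C6 drops to a single bond. O9-O3 breaks. O9-H9 breaks and H9-O4 forms, so the proton ends up on O4. In the acid on the right, O3-C5 rises to a double bond and C5-O4 drops to a single bond.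

How high should the barrier be? The forecaster argued that the methyl and phenyl groups on C6 would make the double bond rich in electrons. It reasoned that the trifluoromethyl group would make O9 far more electrophilic and the departing fragment a much better leaving group. The forecaster concluded that both effects should push the barrier down.

What should the saddle point look like? The forecaster reasoned that electron density would flow toward O9 and that positive character would build on C6. It concluded that O9 should stand off from C6 for that reason. The forecaster argued that a reactive electrophile and a good nucleophile would meet before much reorganisation of bonds, and that O9-O3 should stretch only moderately. The forecaster concluded that the transition state would be early because the carbon-oxygen bonds would remain long and the oxygen-oxygen bond only partly extended.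

How high is the saddle point in the calculation? Unless something else is named, barriers are counted from the complex of the two partners and given in electronic energy, in the gas phase, at ωB97X-D/def2-TZVP//B3LYP-D3(BJ)/def2-SVP. On the geometries optimised at B3LYP-D3(BJ)/def2-SVP, the saddle point's and those of the minima on both sides, the barrier in electronic energy above the complex of the two partners in the gas phase comes to 15.9 kcal/mol at B3LYP-D3(BJ)/def2-SVP, 12.1 kcal/mol at B3LYP-D3(BJ)/def2-TZVP, 26.1 kcal/mol at M06-2X/def2-TZVP, 20.8 kcal/mol at ωB97X-D/6-311+G(d,p) and 21.8 kcal/mol at ωB97X-D/def2-TZVP. The blind forecast of 10.5 kcal/mol for the barrier in electronic energy above the complex of the two partners at ωB97X-D/def2-TZVP//B3LYP-D3(BJ)/def2-SVP in the gas phase came out 11.3 kcal/mol too low.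

What does reaching the saddle point cost each partner? The electronic distortion energy of partner B at B3LYP-D3(BJ)/def2-SVP in the gas phase, 20.2 kcal/mol, is larger than that of partner A, 1.2 kcal/mol. Once distorted, the two partners meet with an electronic interaction energy of -17.3 kcal/mol between the two distorted partners at the transition state at B3LYP-D3(BJ)/def2-SVP in the gas phase.

Which frontier pairing has the narrower gap? The gap from the HOMO of partner A to the LUMO of partner B at B3LYP-D3(BJ)/def2-SVP, 4.6 eV, is smaller than the gap from the HOMO of partner B to the LUMO of partner A at B3LYP-D3(BJ)/def2-SVP, 7.7 eV. By bond order is meant the Wiberg bond order in the IAO basis, by charge the IAO charge, at B3LYP-D3(BJ)/def2-SVP. And how much charge crosses between the partners? Partner A has given up 0.32 e of charge at the transition state, and partner B has taken up 0.32 e of charge at the transition state.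

Which carbon does O9 reach at the saddle point? C1-O9 at the transition state, 2.06 Å, is shorter than C6-O9, 2.37 Å. The blind forecast of 2.30 Å for C6-O9 at the transition state came out 0.07 Å too short, which counts as a hit.

The next bond to ask about is O9-O3. The path takes it from an O9-O3 distance of 1.43 Å at the reactant end of the path to an O9-O3 distance of 1.77 Å at the transition state. The forecast of 1.84 Å for O9-O3 came out 0.07 Å too long, which counts as a hit.

What of the proton? Around H9, H9-O4 at the transition state, 1.80 Å, is longer than O9-H9, 0.99 Å.

In what sequence do the bonds change along the path? The path runs in two stages through a single transition state, with no minimum between them. Along the path C6-O9 lags behind C1-O9, and along the path H9-O4 and O9-H9 change together.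

How far has each bond come at the saddle point? On the peroxide link, O9-O3 has covered 42% of the way to its product bond order at the transition state. At the methylene end, C1-O9 has covered 32% of the way to its product bond order, and at the other carbon, C6-O9 has covered 15% of the way to its product bond order. For the proton, H9-O4 has covered 12% of the way to its product bond order, and O9-H9 has covered 3% of the way to its product bond order. The several forming and breaking bonds have made 21% of their change in bond order on average. The blind forecast that the transition state would be early holds: the transition state is early.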